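Here is the reaction as drawn: `c1(c(c(F)ccc1)-c1[nH]cc(n1)-c1ccc(nc1)[C:9]#[CH:4])Cl.[N:5](C1CCCCC1)=[N+:8]=[N-:1]>>C1CCCCC1[n:5]1[n:8][n:1][c:9]([cH:4]1)-c1ccc(-c2nc([nH]c2)-c2c(cccc2Cl)F)cn1`. On the substrate, C4 is the bare end of the alkyne and carries just its hydrogen. C9 is bonded to a pyridine ring, at the ring carbon next to the ring nitrogen. The same pyridine also carries an imidazole, which in turn carries a phenyl ring with chlorine and fluorine on it. On the cyclohexyl azide, N5 holds the cyclohexyl group, N8 is the middle nitrogen and N1 is the terminal nitrogen, with nothing else on it.

The reaction is a cycloaddition of an azide to a terminal alkyne that gives the 1,4-triazole. In the product, C4 is bonded to N5 and C9 to N1. The product carries a new five-membered ring, with the cyclohexyl group on one of its nitrogens and the pyridine on one of its carbons. The ring atoms are C4, C9, N1, N8 and N5. So C4-N5 forms and C9-N1 forms, and no bond breaks as drawn. In the substrate, C4 and C9 are joined by a triple bond. In the azide, N5, N8 and N1 stand in a chain of three nitrogens, with a positive charge drawn on N8 and a negative one on N1. In the product, those same atoms stay bonded to one another inside the ring.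

That leaves the questions worth asking. At the transition state, are the two new bonds equally long, or is one of them shorter? And what does the step cost? The geometries and energies were taken from the neural network potential OrbMol v2. The potential approximates ωB97M-V/def2-TZVPD. A small network taught on related steps at the potential's target DFT level corrected geometries and energies alike.

Taking the lengths, C9-N1 at the saddle, 2.25 Å, is longer than C4-N5, 2.08 Å. For scale, the calculation shows C4-N5 at 1.35 Å at the end of the path and C9-N1 measuring 1.36 Å in the path's last minimum.

Now the cost of the step. For the energies, values are gas-phase electronic energy, measured from the isolated molecules. The climb comes out as an activation barrier of 19.6 kcal/mol. Where does the step finish? The calculation puts it at a -79.3 kcal/mol reaction energy, between the separate, relaxed molecules of both sides. The path was followed from a single initial conformer.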